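I take the step as drawn: `COC(=O)C[n:4]1[n:2][c:9](C)[o:5][c:1]1=O>>COC(=O)C[N-:4][N+:2]#[C:9]C.O=[C:1]=[O:5]`. Two bonds have to break, C9-O5 and N4-C1. Nothing new joins two atoms that were apart. The ring has five atoms: N4, N2, C9, O5 and C1. C1 carries the exocyclic oxygen, and N4 carries the side chain with the ester group. Cut those two bonds and the ring opens in two places. C1 leaves with O5 and its own exocyclic oxygen. That fragment is carbon dioxide, with C1-O5 drawn as a double bond. The other fragment keeps N4, N2 and C9. It is drawn with C9-N2 as a triple bond, a positive charge on N2 and a negative charge on N4.

As drawn, from left to right, this step is a loss of carbon dioxide from a 1,3,4-oxadiazol-2(3H)-one to a nitrile imine.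

Now the questions. How high is the saddle point of this step? How far does that height move as I change the kind of energy? In which direction does each change go? I fix the convention now. The level is ωB97M-V/def2-TZVP//B3LYP-D3(BJ)/def2-SVP in the gas phase and the energies are given in electronic energy, unless something else is named; a barrier is counted from the reactant at its lowest located minimum.

The bare electronic energy comes first. The calculation gives this step a barrier of 57.8 kcal/mol in electronic energy above the reactant at its lowest located minimum at ωB97M-V/def2-TZVP//B3LYP-D3(BJ)/def2-SVP in the gas phase.

Now I bring in zero-point energy. Going from electronic energy to electronic energy with zero-point energy at B3LYP-D3(BJ)/def2-SVP in the gas phase lowers the barrier, counted from the reactant at its lowest located minimum, by 3.4 kcal/mol. That leaves me with a barrier of 54.4 kcal/mol in electronic energy with zero-point energy above the reactant at its lowest located minimum at ωB97M-V/def2-TZVP//B3LYP-D3(BJ)/def2-SVP in the gas phase.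

Next I write down a barrier of 55.1 kcal/mol in enthalpy above the reactant at its lowest located minimum at ωB97M-V/def2-TZVP//B3LYP-D3(BJ)/def2-SVP in the gas phase.

The free energy of activation is the difference in Gibbs free energy between the transition state and the reactant at a given temperature and standard state. Going from electronic energy to free energy (harmonic, 1 atm) at B3LYP-D3(BJ)/def2-SVP in the gas phase lowers the barrier, counted from the reactant at its lowest located minimum, by 4.7 kcal/mol. The plain harmonic treatment gives a barrier of 53.1 kcal/mol in free energy (harmonic, 1 atm) above the reactant at its lowest located minimum at ωB97M-V/def2-TZVP//B3LYP-D3(BJ)/def2-SVP in the gas phase.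

The low modes are the next thing to treat. Handling them separately, I reach a barrier of 53.4 kcal/mol in free energy (low modes after Grimme, 1 atm) above the reactant at its lowest located minimum at ωB97M-V/def2-TZVP//B3LYP-D3(BJ)/def2-SVP in the gas phase.

The standard state comes last. The harmonic treatment now carries a barrier of 53.1 kcal/mol in free energy (harmonic, 1 M) above the reactant at its lowest located minimum at ωB97M-V/def2-TZVP//B3LYP-D3(BJ)/def2-SVP in the gas phase. The low-mode treatment carries a barrier of 53.4 kcal/mol in free energy (low modes after Grimme, 1 M) above the reactant at its lowest located minimum at ωB97M-V/def2-TZVP//B3LYP-D3(BJ)/def2-SVP in the gas phase.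

Where does the step lead? The step shows a reaction energy of 39.7 kcal/mol in electronic energy between the minima at the two ends of the path at B3LYP-D3(BJ)/def2-SVP in the gas phase. It also shows a reaction energy of 45.9 kcal/mol in electronic energy between the minima at the two ends of the path at ωB97M-V/def2-TZVP//B3LYP-D3(BJ)/def2-SVP in the gas phase.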